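`COC[N:4]=[N+:3]=[N-:9].CS(=O)(=O)[C:6](C)=[CH2:1]`

Question: how high is the barrier of this step at each level of theory, and by how much does each single-point level shift it from the level that gave the structures?

The ring in which the bonds change is made of N4, N3, N9, C6 and C1, five atoms at the saddle point of `COC[N:4]=[N+:3]=[N-:9].CS(=O)(=O)[C:6](C)=[CH2:1]>>COC[N:4]1[N:3]=[N:9][C@@:6](C)(S(C)(=O)=O)[CH2:1]1`. As drawn, from left to right, this step is a 1,3-dipolar cycloaddition of an azide to an alkene. N4 is the azide nitrogen that carries the methoxymethyl group, and N9 is the terminal nitrogen. C1 is the methylene end of the alkene, and C6 carries a methyl group and the methylsulfonyl group. Two bonds form, N4-C1 and N9-C6. C1-C6 drops to a single bond, and N4-N3 drops to a single bond as well.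

The saddle point and the minima on both sides come from an optimisation at B3LYP-D3(BJ)/def2-SVP in gas phase; every other level is a single point on those structures. What barrier does that level give? What does each single point give, taken in turn by the names of the levels? What reaction energy goes with each? How large is each shift?

Here the level is B3LYP-D3(BJ)/def2-SVP in the gas phase, energies are told in electronic energy and a barrier is measured from the separated molecules, save where something else is named. For the step as drawn, the calculation gives a 7.8 kcal/mol barrier above the separated molecules, in electronic energy at B3LYP-D3(BJ)/def2-SVP in the gas phase. The single point that changes the basis set alone shows an 8.5 kcal/mol barrier above the separated molecules, in electronic energy at B3LYP-D3(BJ)/6-31G(d)//B3LYP-D3(BJ)/def2-SVP in the gas phase. The next level, with another functional on that basis set, shows a 12.7 kcal/mol barrier above the separated molecules, in electronic energy at M06-2X/6-31G(d)//B3LYP-D3(BJ)/def2-SVP in the gas phase. A third functional then brings a 14.7 kcal/mol barrier above the separated molecules, in electronic energy at ωB97X-D/6-311+G(d,p)//B3LYP-D3(BJ)/def2-SVP in the gas phase. That same functional on the last basis set brings an 18.9 kcal/mol barrier above the separated molecules, in electronic energy at ωB97X-D/def2-TZVP//B3LYP-D3(BJ)/def2-SVP in the gas phase.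

Now the reaction energies, in the same order. The optimisation level opens with a reaction energy that comes to -34.3 kcal/mol between the separate, relaxed molecules of the two sides, in electronic energy at B3LYP-D3(BJ)/def2-SVP in the gas phase. Next comes a reaction energy that comes to -34.0 kcal/mol between the separate, relaxed molecules of the two sides, in electronic energy at B3LYP-D3(BJ)/6-31G(d)//B3LYP-D3(BJ)/def2-SVP in the gas phase. Then comes a reaction energy that comes to -38.9 kcal/mol between the separate, relaxed molecules of the two sides, in electronic energy at M06-2X/6-31G(d)//B3LYP-D3(BJ)/def2-SVP in the gas phase. The fourth entry is a reaction energy that comes to -35.8 kcal/mol between the separate, relaxed molecules of the two sides, in electronic energy at ωB97X-D/6-311+G(d,p)//B3LYP-D3(BJ)/def2-SVP in the gas phase. The fifth is a reaction energy that comes to -31.1 kcal/mol between the separate, relaxed molecules of the two sides, in electronic energy at ωB97X-D/def2-TZVP//B3LYP-D3(BJ)/def2-SVP in the gas phase.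

Now the shifts of the barrier, level by level. Taking the basis set change again, set against B3LYP-D3(BJ)/def2-SVP, B3LYP-D3(BJ)/6-31G(d)//B3LYP-D3(BJ)/def2-SVP moves the barrier, counted from the separated molecules, by 0.7 kcal/mol: the two values count as about the same; both barriers are in electronic energy in the gas phase. Next, set against B3LYP-D3(BJ)/def2-SVP, M06-2X/6-31G(d)//B3LYP-D3(BJ)/def2-SVP raises the barrier, counted from the separated molecules, by 4.9 kcal/mol; both barriers are in electronic energy in the gas phase. Then, set against B3LYP-D3(BJ)/def2-SVP, ωB97X-D/6-311+G(d,p)//B3LYP-D3(BJ)/def2-SVP raises the barrier, counted from the separated molecules, by 6.9 kcal/mol; both barriers are in electronic energy in the gas phase. Lastly, set against B3LYP-D3(BJ)/def2-SVP, ωB97X-D/def2-TZVP//B3LYP-D3(BJ)/def2-SVP raises the barrier, counted from the separated molecules, by 11.1 kcal/mol; both barriers are in electronic energy in the gas phase.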